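In `CC(C)(c1ccc(Br)cc1)[C:8]#[CH:5].Cl[B:9](Cl)[Cl:2]>>CC(C)(c1ccc(Br)cc1)/[C:8](=[CH:5]/[B:9](Cl)Cl)[Cl:2]` the bonds to make are C5-B9 and C8-Cl2, and the bond to break is B9-Cl2. The step drawn here, read from left to right, is a haloboration of an alkyne, boron and the halogen adding to one side over four centres. The alkyne is a terminal one: C5 carries a single hydrogen, and C8 is joined to a carbon that bears two methyl groups and a benzene ring, with a bromine on the ring para to that carbon. The other molecule is boron trichloride, a neutral molecule in which B9 has three chlorines as its neighbours; Cl2 is one of those three. Cl2 passes from B9 to C8, and B9 becomes a neighbour of C5. C5-C8 is a triple bond in the alkyne and a double bond in the product. On the product side C5 carries its hydrogen and B9, and B9 carries two chlorines beside C5. C8 carries Cl2 and the carbon with the two methyl groups. The double bond is drawn with a fixed geometry: Cl2 on C8 and B9 on C5 are cis, and the hydrogen on C5 is cis to the carbon with the two methyl groups. Barriers are told in electronic energy, at B3LYP-D3(BJ)/def2-SVP; nothing was optimised in a solvent model: the gas-phase geometries are kept, and the energy in such a model is computed on them as they are; the zero of every barrier is the separated molecules. This step's barrier is 5.5 kcal/mol in the gas phase and 2.6 kcal/mol in a conductor-like polarizable continuum model of toluene, and the shift is -2.9 kcal/mol. Among the steps counted for the class, 87 in all, eight of ten shifts lie from -3.0 kcal/mol to -0.9 kcal/mol, around a median of -1.9 kcal/mol; this step is one of the counted; it lies within that span. When a further step of the class is taken up, take 1.9 kcal/mol off its barrier in the gas phase to estimate the one in the conductor-like model of toluene, plus or minus 1.1 kcal/mol (so far does the span reach from its median); no error of a continuum model is in that margin, only the spread of the shift; at 1.1 kcal/mol the margin is over half of the median's 1.9 kcal/mol: the rule says which way the barrier shifts rather than how far. This step's barrier by the rule is 5.5 kcal/mol less 1.9 kcal/mol, which is 3.6 kcal/mol; the barrier computed in the conductor-like model of toluene is 2.6 kcal/mol, so that 1.0 kcal/mol lies between the two, inside the margin; without the 1.9 kcal/mol of the rule the gap is 2.9 kcal/mol.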